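Let us begin with what the forecaster could see, and what not. On the board stood the two reactants, `C/[N:1]=[C:6](\O)[C:2](O)=[O:4]` and `[OH2:3]`, and the single product, `C[N:1]([OH:3])[C:6](O)=[C:2](O)[OH:4]`. The changing bonds were given as well, along with the method and the medium. No length, no bond order, no energy from the calculation was in view.

We read the drawing ourselves before we listen. Between reactants and product, N1-O3 forms and O4-H3 forms, while O3-H3 breaks. In the drawn skeleton N1-C6 drops to a single bond, C6-C2 rises to a double bond, and C2-O4 drops to a single bond. Water is added at the two outer atoms of a four-atom unit: its hydroxyl group goes to nitrogen and its hydrogen to the carbonyl oxygen. The reacting atoms N1, C6, C2, O4, H3 and O3 close a ring of six atoms at the saddle point.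

Now the forecast. The forecaster reasoned that a strong bond of water would be traded for a weak bond between nitrogen and oxygen. It reasoned that the lone pairs on the two heteroatoms would repel each other and that nitrogen would be a poor site for attack by oxygen. The forecaster argued that the hydroxyl group would have to be stripped of its hydrogen while the pi system reorganises. From this it expected a very high barrier. The forecaster judged that so costly a step should have a transition state that looks like the product, and it committed to a late one. The forecaster pictured H3 as largely handed over to O4, so the new bond to hydrogen was expected to be only slightly stretched. The forecaster thought that the weak bond to nitrogen should be clearly elongated at the transition state.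

The RGD1 data set gives the saddle point and the energies: electronic energies at B3LYP-D3/TZVP in the gas phase, each side as the set optimised it, each molecule on its own. Ours, on the set's geometries, are the bond orders (Wiberg, IAO basis) and the IAO charges, at B3LYP-D3(BJ)/def2-SVP. The set assigned the saddle point to this reaction with a trained classifier, and it reports no path followed from it at a DFT level.

We take the geometry of the six-membered ring first and ask where the hydrogen sits. The optimised saddle point has an O4-H3 distance of 1.01 Å at the transition state and an O3-H3 distance of 1.71 Å. On the new bond to hydrogen, the forecast of 1.05 Å for O4-H3 is 0.04 Å longer than the calculated value and counts as a hit.

Next we look at the heavy-atom contact between the water oxygen and the nitrogen. Here the structure shows an N1-O3 distance of 1.80 Å. The forecast of 1.90 Å for N1-O3 is 0.10 Å longer than the calculated value and counts as a hit.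

Lengths are one measure; the bond orders give us another view of the same picture. In the calculation we find a bond order of 0.61 for N1-O3, a bond order of 0.69 for O4-H3 and a bond order of 0.16 for O3-H3. The skeleton between the two outer atoms carries a bond order of 1.26 for N1-C6, a bond order of 1.41 for C6-C2 and a bond order of 1.16 for C2-O4.

How far has each of the three forming and breaking bonds come, as a share of its own change? For the hydrogen, O4-H3 stands at 88% of its change in bond order, and O3-H3 stands at 88% of its change in bond order. For the heavy atoms, N1-O3 stands at 65% of its change in bond order. Comparing these shares in the one picture, at the transition state, O4-H3 is further along than N1-O3. As a mean, the three forming and breaking bonds have made 80% of their change in bond order on average at the transition state, and the same analysis yields a synchronicity of 0.90 at the transition state. As for the look of the saddle point, the blind forecast that the transition state would be late holds: this is a late transition state.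

That leaves the energies, which we kept for the end. The two sides are separated by a reaction energy of 61.2 kcal/mol. For the back reaction the data set has a reverse barrier of 3.2 kcal/mol above the product. In the forward direction we arrive at a 64.4 kcal/mol barrier above the separate reactants. Regarding that height, the blind forecast of 80.0 kcal/mol for the barrier lies 15.6 kcal/mol over the calculated value.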